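Which groups sit on the reacting atoms? The diene `[CH2:2]=[CH:3]/[CH:4]=[CH:7]/OC(C)=O` carries an acetoxy group on its end carbon C7, and the diene `[CH2:2]=[CH:3]/[CH:4]=[CH:7]/C#N` carries a cyano group on the same carbon. The other end of the diene, C2, is a bare methylene end. The partner in both reactions is `[CH2:6]=[CH:8][N+](=O)[O-]`, with its nitro group on C8 and a bare methylene end at C6. Two bonds form, C2-C8 and C7-C6. The group that varies stands on C7, an atom that takes on a new bond.

What should this change do to the barrier? The forecaster reasoned that the lone pair of the acetoxy oxygen would feed the diene and raise its filled level. The cyano group was expected to drain the diene and lower that level; that should weaken its interaction with electron-poor nitroethylene. The forecaster argued that the pairing of C7 with C6 would cap the benefit of the oxygen. It concluded that the acetoxy member would have the lower barrier, and that this cap would set the size of the gap. Unless something else is named, an energy here is an electronic energy at ωB97M-V/def2-TZVP on geometries from B3LYP-D3(BJ)/def2-SVP in the gas phase, and a barrier is counted from the separated molecules. On the direction: the blind forecast that the acetoxy member would have the lower barrier holds: the barrier in electronic energy above the separated molecules at ωB97M-V/def2-TZVP//B3LYP-D3(BJ)/def2-SVP in the gas phase for the acetoxy member, 14.0 kcal/mol, is lower than that for the cyano member, 16.8 kcal/mol. The blind forecast of 3.0 kcal/mol for the gap by which the acetoxy member would lie below the other, both barriers taken in electronic energy above the separated molecules at ωB97M-V/def2-TZVP//B3LYP-D3(BJ)/def2-SVP in the gas phase, came out 0.2 kcal/mol too large, which counts as a hit.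

How far apart do the two members stand? The barrier in electronic energy above the separated molecules at ωB97M-V/def2-TZVP//B3LYP-D3(BJ)/def2-SVP in the gas phase of the cyano member lies 2.8 kcal/mol above that of the acetoxy member.

What does each transition state look like? By bond order is meant the Wiberg bond order in the IAO basis, by charge the IAO charge, at B3LYP-D3(BJ)/def2-SVP. The transition state is early in both members. At C7, the carbon that carries the varied group, the charge on C7 at the transition state of the cyano member, -0.16 e, is more negative than that at the transition state of the acetoxy member, 0.07 e. At C6, the partner of C7 in the new bond, the charge on C6 at the transition state of the cyano member, -0.25 e, is more positive than that at the transition state of the acetoxy member, -0.28 e. At the other end of the diene, the acetoxy member has a charge of -0.25 e on C2 at the transition state of the acetoxy member, and the cyano member has a charge of -0.23 e on C2 at the transition state of the cyano member. The two members are about the same in the mean share of their change in bond order that the two forming bonds have made, the charge on C8 and the synchronicity, all at the transition state.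

Where does the step end? C3-C4 rises to a double bond, C2-C3, C4-C7 and C6-C8 drop to single bonds, and the ring of the product has six atoms. The reaction energy in electronic energy between the separate, relaxed molecules of the two sides at ωB97M-V/def2-TZVP//B3LYP-D3(BJ)/def2-SVP in the gas phase for the acetoxy member, -51.6 kcal/mol, is lower than that for the cyano member, -46.5 kcal/mol.

And with the method used for the geometries? The barrier in electronic energy above the separated molecules at B3LYP-D3(BJ)/def2-SVP in the gas phase for the acetoxy member, 7.1 kcal/mol, is lower than that for the cyano member, 10.4 kcal/mol.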